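Reading the drawing first: `c1ccc([C:5]#[N+:9][S-:1])cc1.c1coc([C:8]#[CH:4])n1>>c1ccc(-[c:5]2[n:9][s:1][cH:4][c:8]2-c2ncco2)cc1`. In `[S-:1][N+:9]#[C:5]c1ccccc1`, C5 carries the phenyl ring and is joined through N9 to S1. In the alkyne `[CH:4]#[C:8]c1ncco1`, C4 is the terminal carbon with its hydrogen, and C8 bears the oxazol-2-yl ring. The other member swaps that ring for a methoxymethyl group, giving the alkyne `[CH:4]#[C:8]COC`; the phenyl partner stays the same. Two bonds form, C5-C8 and S1-C4. In the drawing, C5-N9 and C8-C4 start as triple bonds and end as ring bonds. The product `c1ccc(-[c:5]2[n:9][s:1][cH:4][c:8]2-c2ncco2)cc1` has a five-membered ring, with the phenyl ring and the oxazol-2-yl ring on neighbouring ring carbons. The varied group sits right on C8, an atom that gains a bond.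

The forecaster reasoned that this dipole would act as the electron-giving partner. It reasoned that an electron-poor alkyne with a lowered empty orbital should then react with a lower barrier. The forecaster judged that a conjugated oxazol-2-yl ring would do just that through its ring nitrogen and its extended pi system. The methoxymethyl group should offer only a mild inductive pull on the triple bond. The forecaster expected the oxazol-2-yl member to have the lower barrier, and it guessed a figure for the gap.

The level is ωB97M-V/def2-TZVP//B3LYP-D3(BJ)/def2-SVP in the gas phase, the energies are given in electronic energy and a barrier is counted from the separated molecules, unless something else is named. The blind forecast that the oxazol-2-yl member would have the lower barrier holds: the barrier in electronic energy above the separated molecules at ωB97M-V/def2-TZVP//B3LYP-D3(BJ)/def2-SVP in the gas phase for the methoxymethyl member, 10.8 kcal/mol, is higher than that for the oxazol-2-yl member, 7.3 kcal/mol. On the size of the gap, the blind forecast of 2.5 kcal/mol for the gap by which the oxazol-2-yl member would lie below the other, both barriers taken in electronic energy above the separated molecules at ωB97M-V/def2-TZVP//B3LYP-D3(BJ)/def2-SVP in the gas phase, came out 1.0 kcal/mol too small, which counts as a hit. Going from one group on C8 to the other, the barrier in electronic energy above the separated molecules at ωB97M-V/def2-TZVP//B3LYP-D3(BJ)/def2-SVP in the gas phase of the oxazol-2-yl member lies 3.5 kcal/mol below that of the methoxymethyl member. Beside that stands a second pair of barriers: the barrier in electronic energy above the separated molecules at B3LYP-D3(BJ)/def2-SVP in the gas phase for the oxazol-2-yl member, 4.5 kcal/mol, is lower than that for the methoxymethyl member, 7.1 kcal/mol.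

Now the transition states, one bond at a time. The group stands on C8. The next bond to ask about is C5-C8. C5-C8 at the transition state of the oxazol-2-yl member, 2.40 Å, is longer than that bond at the transition state of the methoxymethyl member, 2.33 Å. At the other end of the alkyne sits C4, and the bond to ask about there is S1-C4. S1-C4 at the transition state of the methoxymethyl member, 2.66 Å, is longer than that bond at the transition state of the oxazol-2-yl member, 2.51 Å.

How far has each forming bond come? By bond order is meant the Wiberg bond order in the IAO basis, at B3LYP-D3(BJ)/def2-SVP. The two members are about the same in the share of its change in bond order that C5-C8 has made and the share of its change in bond order that S1-C4 has made, all at the transition state. Within one member, S1-C4 and C5-C8 are about equally far along at the transition state of the methoxymethyl member. For the place of the saddle point on the path, the transition state is early in both members. Last comes where the step ends, in the product: the reaction energy in electronic energy between the separate, relaxed molecules of the two sides at ωB97M-V/def2-TZVP//B3LYP-D3(BJ)/def2-SVP in the gas phase for the oxazol-2-yl member, -88.5 kcal/mol, is lower than that for the methoxymethyl member, -87.1 kcal/mol.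

Does the C5-C8 distance at the transition state go along with the barrier in this pair?

In this pair the lower barrier in electronic energy above the separated molecules at ωB97M-V/def2-TZVP//B3LYP-D3(BJ)/def2-SVP in the gas phase goes with the longer C5-C8 distance at the transition state.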